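Given `Fc1c(F)c(F)c([N:5]=[N+:6]=[N-:8])c(F)c1F` and `C[C:1](C)=[CH:7]OC(F)(F)F`, which two ring closures are open to this pair, what barrier does each have, and what separates them?

In the azide, N5 carries the pentafluorophenyl ring, N8 is the bare terminal nitrogen, and N6 stands between them in the chain. In the alkene, C1 bears two methyl groups and has no hydrogen, while C7 bears one hydrogen and the trifluoromethoxy group. C1 and C7 are joined by the double bond. Each end of the alkene can therefore meet either end of the azide chain, and this gives the fork.

One closure is drawn as `Fc1c(F)c(F)c([N:5]=[N+:6]=[N-:8])c(F)c1F.C[C:1](C)=[CH:7]OC(F)(F)F>>C[C:1]1(C)[N:5](c2c(F)c(F)c(F)c(F)c2F)[N:6]=[N:8][C@H:7]1OC(F)(F)F`. Here N5-C1 and N8-C7 form, and the path goes by the name methyl-bearing carbon at substituted nitrogen. The rival is drawn as `Fc1c(F)c(F)c([N:5]=[N+:6]=[N-:8])c(F)c1F.C[C:1](C)=[CH:7]OC(F)(F)F>>C[C:1]1(C)[N:8]=[N:6][N:5](c2c(F)c(F)c(F)c(F)c2F)[C@H:7]1OC(F)(F)F`. There N5-C7 and N8-C1 form, and its name is methyl-bearing carbon at terminal nitrogen. Both products hold a five-membered ring of C1, C7, N5, N6 and N8, with C1-C7 and N5-N6 now drawn as single bonds.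

The forecaster reasoned that the fluorinated ring would drain density from N5, and so mistook N8 for the nucleophilic end, which in an azide is the substituted nitrogen. It reasoned that the oxygen would still feed the double bond, but wrongly supposed that C7 would carry the donated density, while C1 would be left electron-poor; in an enol ether that density goes to the far carbon, here C1. On those premises, the forecaster expected that the stronger bond would form from N8 to C1, and that C7 would then close onto N5. It argued that joining C1 to N5 would press the two methyl groups against the aryl-bearing nitrogen. The forecaster judged that these two effects would reinforce one another. The forecaster expected that the methyl-bearing carbon at terminal nitrogen path would have the clearly lower barrier, and it guessed a single figure for the gap.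

The level is ωB97M-V/def2-TZVP//B3LYP-D3(BJ)/def2-SVP in the gas phase, the energies are given in electronic energy and a barrier is counted from the separated molecules, unless something else is named. On the direction of the fork, the blind forecast that the methyl-bearing carbon at terminal nitrogen path would have the lower barrier holds: the barrier in electronic energy above the separated molecules at ωB97M-V/def2-TZVP//B3LYP-D3(BJ)/def2-SVP in the gas phase on the methyl-bearing carbon at terminal nitrogen path, 18.6 kcal/mol, is lower than that on the methyl-bearing carbon at substituted nitrogen path, 19.7 kcal/mol. The blind forecast of 4.0 kcal/mol for the gap by which the methyl-bearing carbon at terminal nitrogen path would lie below the other, both barriers taken in electronic energy above the separated molecules at ωB97M-V/def2-TZVP//B3LYP-D3(BJ)/def2-SVP in the gas phase, came out 2.9 kcal/mol too large.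

The transition states come next, and each forming bond can be followed there. By bond order is meant the Wiberg bond order in the IAO basis, at B3LYP-D3(BJ)/def2-SVP. At each transition state the reacting atoms form a ring of five atoms. For the forming bonds of the one closure, N5-C1 has covered 30% of the way to its product bond order at the transition state of the methyl-bearing carbon at substituted nitrogen path, and N8-C7 has covered 39% of the way to its product bond order. Across the fork, N5-C7 has covered 29% of the way to its product bond order at the transition state of the methyl-bearing carbon at terminal nitrogen path, and N8-C1 has covered 38% of the way to its product bond order. Setting the two saddle points side by side, the two paths are about the same in the mean share of their change in bond order that the two forming bonds have made and the synchronicity, all at the transition state. As for their place on the path, the transition state is early in both paths.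

Now the verdict on the fork itself. In the calculation, the barrier in electronic energy above the separated molecules at ωB97M-V/def2-TZVP//B3LYP-D3(BJ)/def2-SVP in the gas phase of the methyl-bearing carbon at terminal nitrogen path lies 1.1 kcal/mol below that of the methyl-bearing carbon at substituted nitrogen path. Of the two, the methyl-bearing carbon at terminal nitrogen path is favoured over the methyl-bearing carbon at substituted nitrogen path, of the paths computed.

The closures end in different rings, `CC1(C)[C@H](OC(F)(F)F)N=NN1c1c(F)c(F)c(F)c(F)c1F` and `CC1(C)N=NN(c2c(F)c(F)c(F)c(F)c2F)[C@H]1OC(F)(F)F`. On the product side, the reaction energy in electronic energy between the separate, relaxed molecules of the two sides at ωB97M-V/def2-TZVP//B3LYP-D3(BJ)/def2-SVP in the gas phase on the methyl-bearing carbon at terminal nitrogen path, -36.1 kcal/mol, is lower than that on the methyl-bearing carbon at substituted nitrogen path, -30.9 kcal/mol. One pair of barriers remains, taken at the level of the geometries: the barrier in electronic energy above the separated molecules at B3LYP-D3(BJ)/def2-SVP in the gas phase on the methyl-bearing carbon at substituted nitrogen path, 13.1 kcal/mol, and that on the methyl-bearing carbon at terminal nitrogen path, 12.3 kcal/mol, are about the same.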